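`[H]/[N:7]=[N:5]\[CH:9]=[O:2]`

The ring in which the bonds change has four atoms at the saddle point: O2, C9, N5 and N7. What has to be known about it comes from the drawn structures. The reactant `[H]/[N:7]=[N:5]\[CH:9]=[O:2]` is an open chain. N7 carries a hydrogen and is drawn with a double bond to N5. N5 is joined to C9, and C9 is drawn with a double bond to O2. The two ends of this chain, N7 and O2, are unbonded in the reactant. In the product `[o:2]1[nH:7][n:5][cH:9]1` they are joined, so a ring of four atoms stands there as drawn. N7-O2 forms, and it is the one new bond of the step; no bond of the chain is broken. The whole change is `[H]/[N:7]=[N:5]\[CH:9]=[O:2]>>[o:2]1[nH:7][n:5][cH:9]1`.

What must be settled ahead of any energy? Where the geometries come from, and what kind of number is meant. For this step the level is B3LYP-D3(BJ)/def2-SVP in the gas phase and the energies are given in electronic energy, unless something else is named; a barrier is counted from the minimum at the reactant end of the path. The saddle point and the minima on both sides were optimised there, and every other level is a single point on those structures.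

A sceptic then asks three things. What does the dispersion term do to the barrier of this ring closure? How does the barrier differ when a second level is applied to the same structures? And how high is the barrier at each level?

On the dispersion term the computed result is plain: at B3LYP-D3(BJ)/def2-SVP, in electronic energy, the D3(BJ) dispersion term moves the barrier, counted from the minimum at the reactant end of the path, by 0.1 kcal/mol, which counts as about the same.

Next comes the other level, with its own functional and its own basis set. In the calculation, set against B3LYP-D3(BJ)/def2-SVP, ωB97M-V/def2-TZVP//B3LYP-D3(BJ)/def2-SVP raises the barrier, counted from the minimum at the reactant end of the path, by 1.7 kcal/mol, both in electronic energy in the gas phase.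

With both shifts known, the barriers themselves can be set side by side, beginning with the level of the geometry: with the saddle point and the minima on both sides kept as optimised at B3LYP-D3(BJ)/def2-SVP, the barrier in electronic energy above the minimum at the reactant end of the path in the gas phase comes to 55.4 kcal/mol at B3LYP-D3(BJ)/def2-SVP, 55.3 kcal/mol at B3LYP/def2-SVP and 57.1 kcal/mol at ωB97M-V/def2-TZVP.

One question is still open. What does closing the chain to the ring cost between the two minima? At the geometry's own level the calculation gives a 36.8 kcal/mol reaction energy in electronic energy between the minima at the two ends of the path at B3LYP-D3(BJ)/def2-SVP in the gas phase. With the dispersion term left out, the same structures yield a 36.4 kcal/mol reaction energy in electronic energy between the minima at the two ends of the path at B3LYP/def2-SVP//B3LYP-D3(BJ)/def2-SVP in the gas phase. The single points at the remaining level come to a 34.1 kcal/mol reaction energy in electronic energy between the minima at the two ends of the path at ωB97M-V/def2-TZVP//B3LYP-D3(BJ)/def2-SVP in the gas phase.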